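`FC(F)(F)O[C:8]1=[C:7](F)[C:3](=[O:2])[C:4](=[O:1])[O:10]1`

The reactant has a five-membered ring that holds one oxygen and four carbons. C4 carries the carbonyl oxygen O1 and links O10 to C3. C3 carries a second carbonyl oxygen, O2, and is bonded to C7. C7 bears a fluorine and is joined by a double bond to C8, which carries O10 and a trifluoromethoxy group. Two carbonyl groups thus sit side by side in the ring, with the fluorine and the trifluoromethoxy group on the two remaining ring carbons.

The step is drawn as `FC(F)(F)O[C:8]1=[C:7](F)[C:3](=[O:2])[C:4](=[O:1])[O:10]1>>[O+:1]#[C-:4].FC(F)(F)O[C:8](=[O:10])[C:7](F)=[C:3]=[O:2]`. O10-C4 and C4-C3 break, and C4 leaves the ring with O1. In the drawn product, O10-C8 rises to a double bond, C7-C8 drops to a single bond, C3-C7 rises to a double bond and O1-C4 rises to a triple bond. The step drawn here, read from left to right, is a loss of carbon monoxide from a furan-2,3-dione to an alpha-oxoketene.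

What would one expect from these structures? The forecaster reasoned that the flow of electrons would start at O10, pushed by the enol ether conjugation. It expected O10-C4 to stretch first, and C4-C3 should then follow. The forecaster reasoned that the fluorine on C7 and the trifluoromethoxy group would leave the emerging fragments less stabilised, and it concluded that this should push the barrier upward. The forecaster judged the step close to thermoneutral, so the transition state should be central. The forecaster reasoned that a single cyclic electron reorganization would couple the two cleavages, and it concluded that the path would run in one stage.

In what follows, the level is B3LYP-D3(BJ)/def2-SVP in the gas phase, the energies are given in electronic energy and a barrier is counted from the minimum at the reactant end of the path, unless something else is named. Throughout, by bond order is meant the Wiberg bond order in the IAO basis, by charge the IAO charge.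

How long are O10-C4 and C4-C3 partway along the path? 51% into the stretch of the path in which the bonds change, the electronic energy at B3LYP-D3(BJ)/def2-SVP in the gas phase stands at 18.1 kcal/mol above the minimum at the reactant end of the path; O10-C4 is 2.22 Å long (bond order 0.16), C4-C3 is 1.93 Å long (0.48).

Where does the transition state lie? The transition state comes at 55% of the stretch of the path in which the bonds change. The blind forecast that the transition state would be central does not hold: the two breaking bonds have made 69% of their change in bond order at the transition state, on average: by that measure (under 40% early, over 60% late) it is late; where it lies on the way, in per cent of the stretch, is another measure.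

Do O10-C4 and C4-C3 change together or one after the other? O10-C4 is half changed at 17% of the stretch of the path in which the bonds change, and C4-C3 is half changed at 53% of that stretch. The blind forecast that O10-C4 would change before C4-C3 along the path holds: along the path C4-C3 lags behind O10-C4. For the shape of the path, the forecast that the path would run in one stage holds: along the path the bonds change in one stage.

How high is the barrier? The calculation finds a barrier that comes to 17.0 kcal/mol in electronic energy above the minimum at the reactant end of the path at ωB97M-V/def2-TZVP//B3LYP-D3(BJ)/def2-SVP in the gas phase. The profile of the path itself shows a barrier that comes to 18.3 kcal/mol in electronic energy above the minimum at the reactant end of the path at B3LYP-D3(BJ)/def2-SVP in the gas phase. The blind forecast of 30.0 kcal/mol for the barrier in electronic energy above the minimum at the reactant end of the path at B3LYP-D3(BJ)/def2-SVP in the gas phase proved 11.7 kcal/mol too high.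

What is left of O10-C4 and C4-C3 beyond the transition state? 99% into the stretch of the path in which the bonds change, the electronic energy at B3LYP-D3(BJ)/def2-SVP in the gas phase stands at 14.5 kcal/mol above the minimum at the reactant end of the path; O10-C4 is 2.57 Å long (bond order 0.05), C4-C3 is 2.68 Å long (0.06). At 99% of that stretch the path is not yet at its end: the energy there lies 4.5 kcal/mol above the minimum at the product end of the path. The calculation has a reaction energy that comes to 10.0 kcal/mol in electronic energy between the minima at the two ends of the path at B3LYP-D3(BJ)/def2-SVP in the gas phase.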